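`C[C:8](C)=[S+:9][O-:3].CC(=O)[C:7]#[CH:6]`

Two methyl groups sit on C8 and an acetyl group sits on C7 in the reaction as drawn: `C[C:8](C)=[S+:9][O-:3].CC(=O)[C:7]#[CH:6]>>CC(=O)[C:7]1=[CH:6][C:8](C)(C)[S:9][O:3]1`. The step drawn here, read from left to right, is a 1,3-dipolar cycloaddition of a sulfine (a thiocarbonyl oxide) to an alkyne. On the left stand two molecules. The sulfine is a chain of three atoms: C8 carries the two methyl groups and is double-bonded to S9, and S9 is singly bonded to O3. S9 bears a formal plus charge and O3 a formal minus charge. In the alkyne, C6 is the terminal carbon and bears one hydrogen, C7 bears the carbonyl carbon of the acetyl group, and C6-C7 is drawn as a triple bond. On the right stands one neutral molecule, a five-membered ring made of three carbons, one sulfur and one oxygen. Two bonds form: C8-C6 joins the carbon of the sulfine to the terminal carbon of the alkyne, and O3-C7 joins the oxygen of the sulfine to the alkyne carbon that bears the acetyl group. No pair of bonded atoms comes apart in the drawing. C8-S9 drops to a single bond, and C6-C7 is a double bond in the product. The formal charges on S9 and O3 are gone from the product. Electronic energies in the gas phase are used throughout; the two levels differ in how the energy is computed, not in the structures: the geometries are those of B3LYP-D3(BJ)/def2-SVP; reaction energies are differences between the separate, relaxed molecules of the two sides. This step's reaction energy is -64.0 kcal/mol at B3LYP-D3(BJ)/def2-SVP and -44.9 kcal/mol at B3LYP-D3(BJ)/def2-TZVP, a shift of +19.1 kcal/mol. Over 679 counted steps of this class, the same change of level shifts the reaction energy by +19.0 kcal/mol in the median, by +17.7 kcal/mol to +20.7 kcal/mol in eight of ten; this step, one of those counted, lies inside that span. As to a further step of the class, the class's rule gives that step's reaction energy at B3LYP-D3(BJ)/def2-TZVP as the one at B3LYP-D3(BJ)/def2-SVP plus 19.0 kcal/mol, give or take 1.7 kcal/mol, as far as that span reaches from the median; what the margin covers is the shift's spread among the counted steps, not the error of either level. For this step the rule yields -64.0 kcal/mol plus 19.0 kcal/mol, that is -45.0 kcal/mol; the value computed at B3LYP-D3(BJ)/def2-TZVP is -44.9 kcal/mol, a gap of 0.1 kcal/mol, inside the margin.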